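Start with what the forecaster could see, and what it could not. It had the two drawn structures, the list of bonds that change, and the question to be answered. It had no energy, no length and no bond order. You are in the same position for the next few minutes, so look at the drawing with me.

The reactant is `C[C@H]1[C@H]2CO[C@@H]12`, and with labels it reads `C[C@H:9]1[C@H]2[CH2:1]O[C@H:2]21`. What rings do you find? A three-membered carbon ring is fused to a four-membered ring that contains the oxygen. C9 carries the methyl group and belongs to the three-membered ring. C1 is the methylene carbon next to the oxygen, and C2 is the ring carbon on the other side of the oxygen. The product is `C[CH2:9]C1[CH-:1][O+]=[CH:2]1`. Here C9 has left the ring and has become the methylene carbon of an ethyl group, while the four-membered ring stays closed. As drawn, C1 now bears a negative formal charge, and the oxygen bears a positive one and is doubly bonded to C2. Which bonds must change? C9-C2 breaks, C1-H1 breaks, and C9-H1 forms.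

How did the forecast run from there? The forecaster reasoned that opening the three-membered ring should help the step along. It thought that the lone pair on oxygen would support positive character growing at C2. Against that, the forecaster argued that the product would be a costly thing to make, with separated charges confined to a four-membered ring. It also expected the hydrogen to travel across an awkward bridge over the carbon shared by the two rings. The forecaster concluded that the barrier should lie above that of ordinary pericyclic steps. Because it judged the product to be so costly, the forecaster pictured a transition state that would look like the product. The forecaster thought that H1 would already sit closer to C9 than to C1, and that the bond to C1 would be well stretched.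

Now to the calculation, and we begin with the geometry. Where does H1 start? The optimised reactant has C1-H1 measuring 1.10 Å at the reactant end of the path. At the saddle point you find C1-H1 measuring 1.41 Å at the transition state. On this length, the forecast of 1.48 Å for C1-H1 was 0.07 Å too long, which counts as a hit. The partner bond is the one that H1 makes to C9, and the same structure shows C9-H1 measuring 1.46 Å. The forecast of 1.30 Å for C9-H1 was 0.16 Å too short. Set side by side, C9-H1 at the transition state, 1.46 Å, is longer than C1-H1, 1.41 Å. The ring bond is the third to look at, with C9-C2 measuring 2.24 Å at the transition state.

How high is the climb? A word on conventions comes before the number: unless something else is named, an energy here is an electronic energy at ωB97M-V/def2-TZVP on geometries from B3LYP-D3(BJ)/def2-SVP in the gas phase, and a barrier is counted from the minimum at the reactant end of the path. The computed path has a barrier in electronic energy above the minimum at the reactant end of the path at ωB97M-V/def2-TZVP//B3LYP-D3(BJ)/def2-SVP in the gas phase that comes to 90.9 kcal/mol. Against that figure, the blind forecast of 72.0 kcal/mol for the barrier in electronic energy above the minimum at the reactant end of the path at ωB97M-V/def2-TZVP//B3LYP-D3(BJ)/def2-SVP in the gas phase was 18.9 kcal/mol too low.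

How far have the bonds come at the top? Another convention is needed here: by bond order is meant the Wiberg bond order in the IAO basis, by charge the IAO charge, at B3LYP-D3(BJ)/def2-SVP. For the hydrogen's two bonds, C1-H1 has covered 49% of the way to its product bond order at the transition state, and C9-H1 has covered 47% of the way to its product bond order. For the ring bond, C9-C2 has covered 68% of the way to its product bond order. Over all of them, the three forming and breaking bonds have made 55% of their change in bond order on average. As to where that places the saddle point, the blind forecast that the transition state would be late does not hold: the transition state is central.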